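`[Cl:4][C:5][Cl:8].CCOC[C:9]#[CH:2]`

The question: what is the barrier of the step below, and which numbers can that word stand for?

C5 carries two chlorine atoms, Cl4 and Cl8, and nothing else. C2 is the end of a triple bond and carries one hydrogen, while C9 carries a methylene group joined to the ethoxy oxygen. The step as drawn is `[Cl:4][C:5][Cl:8].CCOC[C:9]#[CH:2]>>CCOC[C:9]1=[CH:2][C@@:5]1([Cl:4])[Cl:8]`. The step drawn here, read from left to right, is an addition of a singlet carbene to an alkyne (a cyclopropene forms). Two bonds form, C5-C2 and C5-C9. The product `CCOCC1=CC1(Cl)Cl` holds a three-membered ring.

The forecaster reasoned that lone-pair donation from the two chlorines would temper the carbene. Some of that stabilization should be lost in the pyramidalization of C5, and that should give a real barrier. The forecaster argued that the short, tightly held pi bond of an alkyne would raise the barrier a bit. The forecaster expected two new sigma bonds to release considerable energy in place of a pi bond and a carbene. The ring with its internal double bond and the lost chlorine stabilization should offset part of this, while the reaction should still run downhill.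

Unless something else is named, an energy here is an electronic energy at ωB97M-V/def2-TZVP on geometries from B3LYP-D3(BJ)/def2-SVP in the gas phase, and a barrier is counted from the separated molecules. The calculation gives a 4.7 kcal/mol barrier in electronic energy above the separated molecules at ωB97M-V/def2-TZVP//B3LYP-D3(BJ)/def2-SVP in the gas phase. The blind forecast of 9.0 kcal/mol for the barrier in electronic energy above the separated molecules at ωB97M-V/def2-TZVP//B3LYP-D3(BJ)/def2-SVP in the gas phase came out 4.3 kcal/mol too high.

The climb can now be followed from one kind of energy to the next. Zero-point energy brings a 5.5 kcal/mol barrier in electronic energy with zero-point energy above the separated molecules at ωB97M-V/def2-TZVP//B3LYP-D3(BJ)/def2-SVP in the gas phase. The enthalpy of activation is the enthalpy of the saddle point minus that of the separated molecules, with vibrational and thermal energy included. Its value comes to a 5.2 kcal/mol barrier in enthalpy above the separated molecules at ωB97M-V/def2-TZVP//B3LYP-D3(BJ)/def2-SVP in the gas phase. Free energy supplies a 16.9 kcal/mol barrier in free energy (harmonic, 1 atm) above the separated molecules at ωB97M-V/def2-TZVP//B3LYP-D3(BJ)/def2-SVP in the gas phase. Treatment of the low modes yields a 17.7 kcal/mol barrier in free energy (low modes after Grimme, 1 atm) above the separated molecules at ωB97M-V/def2-TZVP//B3LYP-D3(BJ)/def2-SVP in the gas phase. Changing the standard state leads to a 15.0 kcal/mol barrier in free energy (harmonic, 1 M) above the separated molecules at ωB97M-V/def2-TZVP//B3LYP-D3(BJ)/def2-SVP in the gas phase and a 15.8 kcal/mol barrier in free energy (low modes after Grimme, 1 M) above the separated molecules at ωB97M-V/def2-TZVP//B3LYP-D3(BJ)/def2-SVP in the gas phase.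

The count can also start at the complex of the two partners. From that zero the calculation has a 7.7 kcal/mol barrier in electronic energy above the complex of the two partners at ωB97M-V/def2-TZVP//B3LYP-D3(BJ)/def2-SVP in the gas phase. The same zero gives an 8.8 kcal/mol barrier in free energy (low modes after Grimme, 1 atm) above the complex of the two partners at ωB97M-V/def2-TZVP//B3LYP-D3(BJ)/def2-SVP in the gas phase. Counted from the complex of the two partners the barrier in electronic energy at B3LYP-D3(BJ)/def2-SVP in the gas phase is 5.2 kcal/mol higher than counted from the separated molecules. The depth of the complex is no sharp number here: in a double-zeta basis close partners borrow each other's basis functions, and that lowers both the complex and the transition state by a few kcal/mol against the separated molecules.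

What remains is where the step leads. The path has a -62.7 kcal/mol reaction energy in electronic energy between the minima at the two ends of the path at ωB97M-V/def2-TZVP//B3LYP-D3(BJ)/def2-SVP in the gas phase. The geometry method gives a -66.2 kcal/mol reaction energy in electronic energy between the minima at the two ends of the path at B3LYP-D3(BJ)/def2-SVP in the gas phase. The step has a -67.2 kcal/mol reaction energy in electronic energy between the separate, relaxed molecules of the two sides at ωB97M-V/def2-TZVP//B3LYP-D3(BJ)/def2-SVP in the gas phase. The blind forecast of -38.0 kcal/mol for the reaction energy in electronic energy between the separate, relaxed molecules of the two sides at ωB97M-V/def2-TZVP//B3LYP-D3(BJ)/def2-SVP in the gas phase came out 29.2 kcal/mol too high.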